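Cyanomethyl member: `CS[C:8](=[S:4])[O:3][CH2:2][CH2:7]CC#N>>CS[C:8]([SH:4])=[O:3].N#CC[CH:7]=[CH2:2]`. 3-furyl member: `CS[C:8](=[S:4])[O:3][CH2:2][CH2:7]c1ccoc1>>CS[C:8]([SH:4])=[O:3].c1cc([CH:7]=[CH2:2])co1`. As drawn, from left to right, either reaction is a Chugaev elimination.

Same in both: the xanthate end. C8 carries a methylthio group, a double bond to S4 and a single bond to O3. O3 is bonded to the methylene carbon C2, and C2 to C7, which holds the hydrogen H7. Each molecule is therefore a xanthate ester with a two-carbon link, C2 and C7, between O3 and the group that varies.

The drawn changes are also shared by the two reactions: H7-S4 forms, H7-C7 breaks and C2-O3 breaks. In the same step, C7-C2 rises to a double bond, O3-C8 rises to a double bond and C8-S4 drops to a single bond. At the transition state the reacting atoms form a ring of six atoms: C8, S4, H7, C7, C2 and O3.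

What differs is the group on C7, which sits directly on a reacting atom. In the cyanomethyl member it is a methylene carrying a cyano group. In the 3-furyl member it is a furan ring, bonded to C7 through a ring carbon that has no bond to the ring oxygen.

Each reaction gives the same acid, where C8 holds the methylthio group, a double bond to O3 and S4-H7, plus an alkene: C2 and C7 with the cyanomethyl or 3-furyl group on C7.

For either member a barrier is the height above the reactant at its lowest located minimum; the barriers are given in electronic energy, in the gas phase; the geometries come from B3LYP-D3(BJ)/def2-SVP for both levels; no lower barrier is named where the two lie within 1.0 kcal/mol. At M06-2X/def2-TZVP one finds a barrier of 47.8 kcal/mol for the cyanomethyl member and of 46.2 kcal/mol for the 3-furyl member: the two lie 1.6 kcal/mol apart, and the 3-furyl member has the lower barrier. For the cyanomethyl member the barrier at ωB97M-V/def2-TZVP is 46.1 kcal/mol, for the 3-furyl member it is 44.4 kcal/mol, a gap of 1.7 kcal/mol with the 3-furyl member as the lower. Between M06-2X/def2-TZVP and ωB97M-V/def2-TZVP the two barriers move by -1.7 kcal/mol (the cyanomethyl member) and -1.8 kcal/mol (the 3-furyl member); taken as the 3-furyl member's barrier less the cyanomethyl member's, the gap is -1.6 kcal/mol at M06-2X/def2-TZVP and -1.7 kcal/mol at ωB97M-V/def2-TZVP, a move of 0.1 kcal/mol. Over 74 counted pairs, made of 90 reactions of this class, 1.7 kcal/mol is the median size of a barrier's move and 0.3 kcal/mol that of a gap's; eight of ten gaps move by 0.5 kcal/mol or less; counted over the 55 pairs whose gap is called at M06-2X/def2-TZVP: the same order at ωB97M-V/def2-TZVP in 51, the other order in none, too close to call in 4; this pair is among those counted. If a further pair of this class is in question, carry the gap over from M06-2X/def2-TZVP to ωB97M-V/def2-TZVP unchanged and allow 0.5 kcal/mol, which covers eight cases of ten; the barriers themselves move at least twice as far: 1.7 kcal/mol in the median against 0.3 kcal/mol; the 0.5 kcal/mol comes from the spread of the gaps' moves and says nothing of the error of either level. Worked on this pair: a move of 0.1 kcal/mol, within the allowance of 0.5 kcal/mol; the 3-furyl member has the lower barrier at M06-2X/def2-TZVP and at ωB97M-V/def2-TZVP alike: the order holds.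

How often such an estimate holds was counted on some computed cases of the class; for further cases it may hold less often.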